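How far along its path does the saddle point of the step `C[Si](C)(C)C/[N:8]=[C:7](\C)[N:2]=[N+:1]=[N-:9]>>C[Si](C)(C)C[n:8]1[c:7](C)[n:2][n:1][n:9]1` lie, how does that go with the reaction energy, and does this step go with the other steps of its class?

The one bond to be made joins N8 to N9: N8-N9 forms. The drawn structures show none broken outright; what changes besides is the bonding along the chain between those two atoms. C7-N2 rises to a double bond. N8-C7 drops to a single bond, and so does N2-N1. As drawn, from left to right, this step is an azide-tetrazole ring closure.

The reactant `C/[C:7]([N:2]=[N+:1]=[N-:9])=[N:8]\C[Si](C)(C)C` is an open chain. At its centre stands C7, a carbon with three neighbours: a methyl group, N8 and N2. It is joined to N8 by a double bond and to N2 by a single bond. N8 has two neighbours, C7 and the methylene carbon of a trimethylsilylmethyl group. That group is a methylene unit joined to a silicon atom, which carries three methyl groups, and the silicon stands one methylene carbon away from N8. N2 opens the azide group, a chain of three nitrogens, N2, N1 and N9, joined by double bonds as drawn. N1, in the middle, has a formal positive charge; N9, at the end, has a formal negative charge; the molecule as a whole is neutral. N1 and N9 carry no substituent. The two atoms that must meet, N8 and N9, therefore stand at the two ends of a chain of five atoms: N8, C7, N2, N1, N9.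

The product `C[c:7]1[n:2][n:1][n:9][n:8]1C[Si](C)(C)C` is a tetrazole, a five-membered ring of four nitrogens and one carbon, with no formal charges as drawn. Its ring runs N8, C7, N2, N1, N9 and back to N8 through the new bond N8-N9. The substituents stay where they were: the methyl group on C7 and the trimethylsilylmethyl group on N8, now on neighbouring ring atoms. N2, N1 and N9 are ring nitrogens that bear no group.

How far a bond has come means the share that it has made of its change in Wiberg bond order between the path's two ends; energies are electronic, at B3LYP-D3(BJ)/def2-SVP, in the gas phase, counted from the minimum at the reactant end of the path. The step has a barrier of 13.4 kcal/mol and a reaction energy of -17.0 kcal/mol. At the saddle point N8-N9 measures 2.18 Å (bond order 0.33). There the forming bond has come 24% of its way; in its class, 382 steps computed alike, the median is 36% and eight of ten lie between 23% and 39%: this step lies at the lower edge of that span, within a point of its end. These steps split at their median reaction energy, +0.9 kcal/mol: the half with the lower reaction energies has its saddle points at a median of 25%, the other half at 38%: in this class the bonds have come less far at the saddle points of the steps with the lower reaction energies; this step is of the half with the lower reaction energies. Taken class by class, 87 classes computed alike: the classes' saddle points lie at a median of 27% in the third with the most downhill median reaction energies (-107.9 kcal/mol to -31.5 kcal/mol), 39% in the middle third, 51% in the third at the uphill end (-9.5 kcal/mol to +39.7 kcal/mol); this step's class, at +0.9 kcal/mol, belongs to the last third; for related steps textbooks know this direction, the more downhill the earlier the saddle point, as the Hammond postulate. In this step's class the bonds have come within 13 points of the class's median in eight of ten or more of the steps: so much to allow for on a next step of the class; less far the lower that next step's reaction energy. At the more reliable ωB97M-V/def2-TZVP the median reaction energy for this step's class would be about -5 kcal/mol in place of +0.9 kcal/mol, so over half of the steps counted for it are downhill, not uphill.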